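`CC(=O)O[C@H:2]1[CH:7]=[C:6](C)[O:4]1`

How high is the barrier for opening this ring that carries an acetoxy group, and what do I allow for on a next step of the same kind?

Let us begin with what the drawing holds. An acetoxy group and one hydrogen sit on C2, one hydrogen sits on C7, and a methyl group sits on C6, with O4 joined to both C2 and C6: `CC(=O)O[C@H:2]1[CH:7]=[C:6](C)[O:4]1>>CC(=O)O/[CH:2]=[CH:7]/[C:6](C)=[O:4]`. The step drawn here, read from left to right, is a four-electron ring opening of a 2H-oxete.

Now go round the reactant. It is a four-membered ring of three carbons and one oxygen, with C2, C7, C6 and O4 as its members. C2 is the saturated carbon of the ring, joined to O4, to C7 and to the oxygen of the acetoxy group. C7 and C6 share the one carbon-carbon double bond of the ring, so C6 carries both the methyl group and the ring oxygen O4. The acetoxy group stands outside the ring, on the carbon across from C6.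

Four bonds change in this step. O4-C2 breaks, and that opens the ring. The product `C[C:6](=[O:4])/[CH:7]=[CH:2]/OC(C)=O` is an open chain: O4-C6 rises to a double bond, a ketone carbonyl on C6 beside its methyl group; C7-C2 rises to a double bond, drawn trans, with the acetoxy group on C2; and C6-C7 drops to a single bond. The methyl group and the acetoxy group keep their own bonds as drawn on both sides.

Barriers from the reactant at its lowest located minimum, in electronic energy, in the gas phase, on geometries optimised at B3LYP-D3(BJ)/def2-SVP. -0.3 kcal/mol: by so much this step's barrier moves from B3LYP/def2-SVP, 17.5 kcal/mol, to B3LYP-D3(BJ)/def2-SVP, 17.2 kcal/mol. The class's own record, 206 steps computed alike: a median move of -0.5 kcal/mol, eight of ten from -0.9 kcal/mol to 0.0 kcal/mol: this step lies inside that span. The class's median move, -0.5 kcal/mol, is small: what counts on a next step of this class computed alike is the allowance: the barrier at B3LYP/def2-SVP with the median added came within 0.5 kcal/mol of the barrier at B3LYP-D3(BJ)/def2-SVP in eight of ten or more of these steps. For this step the sum is 17.0 kcal/mol and the barrier at B3LYP-D3(BJ)/def2-SVP 17.2 kcal/mol: 0.2 kcal/mol apart, within the allowance.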